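The structures of `c1(C#N)c(NC2CCCC2)nc(nc1Nc1c(C)ccc(C(N(C[CH:8]=[CH2:6])c2[c:3]cnn2CC)=O)c1)N>>c1(nc(N)nc(c1C#N)NC1CCCC1)Nc1c(ccc(C(N2c3[c:3]([CH2:6][CH:8]C2)cnn3CC)=O)c1)C` place all the reacting atoms in one molecule. C3 is a carbon of the pyrazole ring, drawn with an open valence and without hydrogen. One of its ring neighbours is a methine carbon, and the other is the ring carbon that bears the amide nitrogen. The ethyl group sits on the ring nitrogen next to that carbon. Besides the pyrazole ring, the amide nitrogen carries the aroyl group and the allyl group. The methylene of the allyl group is joined to C8, and C6 is the terminal methylene of the alkene. One new bond, C6-C3, forms, and C6-C8 turns into a single bond. In the product, C8 carries the open valence. In kind, the step is an attack of an aryl radical on an allyl group that makes a six-membered ring.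

How far apart are C6 and C3 at the saddle, and how long is C6-C8 there? The alkene of the reactant shows C6-C8 at 1.32 Å in the path's first minimum. For the two bonds in question, the computation finds C6-C3 of length 2.30 Å in the transition structure and a C6-C8 distance of 1.35 Å at the saddle point. The closed ring carries a C6-C3 distance of 1.50 Å at the end of the path and a C6-C8 distance of 1.49 Å in the path's last minimum.

What does this step cost, and what does it release? For the energies, the zero is the reactant-side minimum, in gas-phase free energy (1 atm, 298 K, Grimme's treatment of low modes). Both geometries and energies were computed with OrbMol v2 (a neural network potential). The climb to the saddle point comes out as a 7.5 kcal/mol barrier. For the step as a whole, the computation shows a reaction energy of -41.9 kcal/mol from the first minimum to the last. The path was followed from one initial conformer. The potential aims to copy ωB97M-V with def2-TZVPD.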